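`CCc1o[c:4](C(N2CCN(c3cccc(Cl)c3)CC2)=[O:5])[c:2](-[c:8]2[c:6]([F:3])ccc[cH:9]2)[n:1]1`

I start at the far end, on the benzene ring that carries chlorine. That ring sits on a nitrogen of a piperazine. I cross the piperazine to its other nitrogen, which belongs to an amide. The amide carbonyl carbon holds O5 and reaches C4, a carbon of an oxazole ring. I walk around the oxazole from C4. I pass the ring oxygen, then the carbon with the ethyl group, then N1, then C2. From C2 a single bond runs out to C8 of the fluorine-bearing benzene ring. That bond is the moving part, and I leave the rest of the chain alone. No bond forms or breaks: this is a turn around the bond linking two aromatic rings, through the plane. I take all my numbers from one source. OrbMol v2 (a neural network potential) yielded both energies and geometries. Around C8-C2, C4 bears an acyl carbon, N1 is bare, C6 bears a fluorine and C9 bears a hydrogen.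

The drawing leaves me with questions. How far do the rings turn against each other at each stage? How near does the fluorine come to N1? What does O5 meet on the other edge? Does C8-C2 stretch along the way? What does the passage cost, and do the ends sit level?

I follow the turn and read the shape at the three points. In the flat form C6 lines up with N1, and C9 with C4. A second flat form, C6 beside C4, was left out. The twist about C8-C2 goes from about 35° at the outset to 5° at the top and to about 45° at the finish. The torsion C6-C8-C2-C4 measures -176° at the top. Where C6 passes N1, F3···N1 closes to 2.64 Å at the top. On the edge where C9 faces C4, the closest contact at the top is H9···O5 at 2.18 Å. At the outset the angle C9-C8-C2 is 122°, at the top 121°, at the finish 121°. C8-C2 keeps the value 1.47 Å from start to end. The potential stands in for ωB97M-V/def2-TZVPD. Now I turn to the energies. Gas-phase electronic energy is meant, measured from the first minimum. The end minus the start comes to 0.3 kcal/mol, and the two count as level. The path I followed crests with a barrier of 2.4 kcal/mol. The path was followed from a single initial conformer.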